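The ring of reacting atoms at the saddle point of `F[C:5]([CH:3]=[CH2:4])=[CH2:8].C[C:1](C=O)=[CH2:7]>>C[C@:1]1(C=O)[CH2:8][C:5](F)=[CH:3][CH2:4][CH2:7]1` has six members: C4, C3, C5, C8, C1 and C7. As drawn, from left to right, this step is a Diels-Alder reaction. On the left stand `[CH2:4]=[CH:3][C:5](=[CH2:8])F`, which carries fluorine on C5 and has its double bonds at C4-C3 and C5-C8, and `[CH2:7]=[C:1](C)C=O`, which carries a methyl group and a formyl group on C1 and has a double bond at C7-C1. Two bonds form, C4-C7 and C8-C1. C3-C5 rises to a double bond, while C4-C3, C5-C8 and C7-C1 each drop to a single bond. The product `C[C@@:1]1(C=O)[CH2:7][CH2:4][CH:3]=[C:5](F)[CH2:8]1` has a six-membered ring, with fluorine on C5 and with the methyl and formyl groups on C1. The saddle point between the two sides is endo, with the formyl group as the reference group, and s-cis.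

The saddle point and the minima on both sides were optimised at B3LYP-D3(BJ)/def2-SVP. Every other level named below is a single point on those structures. How high is the barrier at the level of the optimisation? What do the other levels give for this one saddle point? And how far does each of them stand from the first value?

The level is B3LYP-D3(BJ)/def2-SVP in the gas phase, the energies are given in electronic energy and a barrier is counted from the separated molecules, unless something else is named. For this step, the calculation finds a barrier that comes to 13.5 kcal/mol in electronic energy above the separated molecules at B3LYP-D3(BJ)/def2-SVP in the gas phase. The first single point brings a barrier that comes to 22.4 kcal/mol in electronic energy above the separated molecules at B3LYP/6-31G(d)//B3LYP-D3(BJ)/def2-SVP in the gas phase. Next in line comes a barrier that comes to 13.0 kcal/mol in electronic energy above the separated molecules at B3LYP-D3(BJ)/6-31G(d)//B3LYP-D3(BJ)/def2-SVP in the gas phase. The third single point yields a barrier that comes to 17.4 kcal/mol in electronic energy above the separated molecules at B3LYP-D3(BJ)/def2-TZVP//B3LYP-D3(BJ)/def2-SVP in the gas phase. The fourth shows a barrier that comes to 11.6 kcal/mol in electronic energy above the separated molecules at PBE0-D3(BJ)/def2-SVP//B3LYP-D3(BJ)/def2-SVP in the gas phase. The fifth closes the series with a barrier that comes to 14.4 kcal/mol in electronic energy above the separated molecules at PBE0-D3(BJ)/def2-TZVP//B3LYP-D3(BJ)/def2-SVP in the gas phase.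

Now the reaction energies, in the same order of levels. Across the whole step the calculation returns a -41.6 kcal/mol reaction energy in electronic energy between the separate, relaxed molecules of the two sides at B3LYP-D3(BJ)/def2-SVP in the gas phase. The first single point brings a -33.0 kcal/mol reaction energy in electronic energy between the separate, relaxed molecules of the two sides at B3LYP/6-31G(d)//B3LYP-D3(BJ)/def2-SVP in the gas phase. The second has a -41.5 kcal/mol reaction energy in electronic energy between the separate, relaxed molecules of the two sides at B3LYP-D3(BJ)/6-31G(d)//B3LYP-D3(BJ)/def2-SVP in the gas phase. The third has a -34.1 kcal/mol reaction energy in electronic energy between the separate, relaxed molecules of the two sides at B3LYP-D3(BJ)/def2-TZVP//B3LYP-D3(BJ)/def2-SVP in the gas phase. The fourth comes to a -52.0 kcal/mol reaction energy in electronic energy between the separate, relaxed molecules of the two sides at PBE0-D3(BJ)/def2-SVP//B3LYP-D3(BJ)/def2-SVP in the gas phase. The fifth comes to a -45.8 kcal/mol reaction energy in electronic energy between the separate, relaxed molecules of the two sides at PBE0-D3(BJ)/def2-TZVP//B3LYP-D3(BJ)/def2-SVP in the gas phase.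

What remains is the distance of each barrier from the value at the level of the optimisation. Set against B3LYP-D3(BJ)/def2-SVP, B3LYP/6-31G(d)//B3LYP-D3(BJ)/def2-SVP raises the barrier, counted from the separated molecules, by 8.9 kcal/mol; both barriers are in electronic energy in the gas phase. Next, set against B3LYP-D3(BJ)/def2-SVP, B3LYP-D3(BJ)/6-31G(d)//B3LYP-D3(BJ)/def2-SVP moves the barrier, counted from the separated molecules, by 0.5 kcal/mol: the two values count as about the same; both barriers are in electronic energy in the gas phase. For the third single point, set against B3LYP-D3(BJ)/def2-SVP, B3LYP-D3(BJ)/def2-TZVP//B3LYP-D3(BJ)/def2-SVP raises the barrier, counted from the separated molecules, by 3.9 kcal/mol; both barriers are in electronic energy in the gas phase. For the fourth, set against B3LYP-D3(BJ)/def2-SVP, PBE0-D3(BJ)/def2-SVP//B3LYP-D3(BJ)/def2-SVP lowers the barrier, counted from the separated molecules, by 1.9 kcal/mol; both barriers are in electronic energy in the gas phase. For the fifth, set against B3LYP-D3(BJ)/def2-SVP, PBE0-D3(BJ)/def2-TZVP//B3LYP-D3(BJ)/def2-SVP moves the barrier, counted from the separated molecules, by 0.9 kcal/mol: the two values count as about the same; both barriers are in electronic energy in the gas phase.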